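On the reactant side, `CC(C)C[C:1](=[S:7])[O:8][c:4]1ccccc1` is a thionoester: C1 carries a doubly bonded S7, a singly bonded O8 and a methylene group, and that methylene group bears an isopropyl group. O8 links C1 to C4, a carbon of a phenyl ring. On the product side, `CC(C)C[C:1]([S:7][c:4]1ccccc1)=[O:8]` is a thioester, in which C1 carries a doubly bonded O8 and a singly bonded S7 beside the methylene group, and S7 links C1 to C4. The step drawn here, read from left to right, is a 1,3 shift of an aryl group from oxygen to sulfur in O-aryl thiono compounds. The new bond is C4-S7, between the ring carbon and the sulfur. C4-O8, between the same ring carbon and the oxygen, breaks. At C1, the drawing shows C1-S7 dropping to a single bond and O8-C1 rising to a double bond. The phenyl ring has six carbons and no further substituent. The two ring carbons next to C4 each bear one hydrogen. C1 bears no hydrogen, and its neighbour in the chain bears two. The branching carbon of the chain stands two bonds from C1.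

Each reaction energy is taken between the reactant and the product, each at its lowest located minimum; the energies are electronic, in the gas phase; one set of geometries, optimised at B3LYP-D3(BJ)/def2-SVP, serves both levels. This step's reaction energy is -10.6 kcal/mol at B3LYP-D3(BJ)/def2-SVP and -11.6 kcal/mol at ωB97M-V/def2-TZVP; that is a shift of -1.0 kcal/mol. Over 253 counted steps of this class, the shift has a median of -1.4 kcal/mol, eight of ten from -1.9 kcal/mol to -1.0 kcal/mol; this step is among those counted and lies at the upper end of that span. Given a further step of the class, the reaction energy at ωB97M-V/def2-TZVP is estimated as the one at B3LYP-D3(BJ)/def2-SVP less 1.4 kcal/mol; 0.5 kcal/mol is the margin (how far that span reaches from its median); it is the shift's spread that the margin measures: how near either level comes to the true value is another matter. Worked on this step, -10.6 kcal/mol less 1.4 kcal/mol makes -12.0 kcal/mol, against -11.6 kcal/mol at ωB97M-V/def2-TZVP, 0.4 kcal/mol away, inside the margin; taken over unchanged, the value at B3LYP-D3(BJ)/def2-SVP would lie 1.0 kcal/mol from the one at ωB97M-V/def2-TZVP.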